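If one saddle point can be quoted as several numbers, which number is the barrier of this step?

Start from the drawing, `O=[C:2]=[C:7](Cl)Cl.CCC[CH:3]=[O:5]>>CCC[C@@H:3]1[C:7](Cl)(Cl)[C:2](=O)[O:5]1`. C7 carries two chlorine atoms and is double-bonded to C2, and C2 also carries a doubly bonded oxygen. C3 carries a propyl group and a hydrogen and is double-bonded to O5. C7-C3 and C2-O5 are the new bonds, while C7-C2 drops to a single bond and C3-O5 drops to a single bond. The product holds a four-membered ring.

The step drawn here, read from left to right, is a [2+2] cycloaddition of a ketene with a carbonyl compound to a beta-lactone.

The forecaster reasoned that an aldehyde oxygen is a modest nucleophile and that the carbonyl pi bond is strong. It reasoned that the two chlorines should help by lowering the acceptor orbital of the ketene. The forecaster expected the propyl group to raise the electron density on O5 slightly. It judged that the barrier should stand above those of highly activated partners. The forecaster reasoned that trading two pi bonds for two sigma bonds should release a great deal of energy, and it expected the four-membered ring to give a good part of that back.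

Now fix the ground rules: the level is ωB97M-V/def2-TZVP//B3LYP-D3(BJ)/def2-SVP in the gas phase and the energies are given in electronic energy, unless something else is named; a barrier is counted from the separated molecules. The calculation assigns the step a 20.7 kcal/mol barrier in electronic energy above the separated molecules at ωB97M-V/def2-TZVP//B3LYP-D3(BJ)/def2-SVP in the gas phase. On the height of the climb: the blind forecast of 24.0 kcal/mol for the barrier in electronic energy above the separated molecules at ωB97M-V/def2-TZVP//B3LYP-D3(BJ)/def2-SVP in the gas phase came out 3.3 kcal/mol too high.

Next comes the zero-point energy. Here the step shows a 21.9 kcal/mol barrier in electronic energy with zero-point energy above the separated molecules at ωB97M-V/def2-TZVP//B3LYP-D3(BJ)/def2-SVP in the gas phase.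

The enthalpy of activation is the difference in enthalpy between the saddle point and the starting molecules. This step has a 21.3 kcal/mol barrier in enthalpy above the separated molecules at ωB97M-V/def2-TZVP//B3LYP-D3(BJ)/def2-SVP in the gas phase.

Going one kind further, the calculation arrives at a 34.6 kcal/mol barrier in free energy (harmonic, 1 atm) above the separated molecules at ωB97M-V/def2-TZVP//B3LYP-D3(BJ)/def2-SVP in the gas phase.

The low modes can be handled another way. That treatment brings a 35.4 kcal/mol barrier in free energy (low modes after Grimme, 1 atm) above the separated molecules at ωB97M-V/def2-TZVP//B3LYP-D3(BJ)/def2-SVP in the gas phase.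

The standard state is the last choice. The two figures for the other standard state are a 32.7 kcal/mol barrier in free energy (harmonic, 1 M) above the separated molecules at ωB97M-V/def2-TZVP//B3LYP-D3(BJ)/def2-SVP in the gas phase and a 33.5 kcal/mol barrier in free energy (low modes after Grimme, 1 M) above the separated molecules at ωB97M-V/def2-TZVP//B3LYP-D3(BJ)/def2-SVP in the gas phase.

Now hold the geometries fixed and change the method. On the geometries optimised at B3LYP-D3(BJ)/def2-SVP, the saddle point's and those of the minima on both sides, the barrier in electronic energy above the separated molecules in the gas phase comes to 15.7 kcal/mol at B3LYP-D3(BJ)/def2-SVP, 17.5 kcal/mol at M06-2X/6-31G(d), 13.1 kcal/mol at PBE0-D3(BJ)/def2-SVP, 15.6 kcal/mol at PBE0-D3(BJ)/def2-TZVP and 20.7 kcal/mol at ωB97M-V/def2-TZVP.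

Take the geometry's own method as the reference. Taken one at a time, in electronic energy in the gas phase, the change from B3LYP-D3(BJ)/def2-SVP to M06-2X/6-31G(d)//B3LYP-D3(BJ)/def2-SVP raises the barrier, counted from the separated molecules, by 1.8 kcal/mol. Next, in electronic energy in the gas phase, the change from B3LYP-D3(BJ)/def2-SVP to PBE0-D3(BJ)/def2-SVP//B3LYP-D3(BJ)/def2-SVP lowers the barrier, counted from the separated molecules, by 2.7 kcal/mol. Finally, in electronic energy in the gas phase, the change from B3LYP-D3(BJ)/def2-SVP to PBE0-D3(BJ)/def2-TZVP//B3LYP-D3(BJ)/def2-SVP moves the barrier, counted from the separated molecules, by 0.1 kcal/mol, which counts as about the same.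

Where does the step lead? The path closes with a reaction energy of -38.5 kcal/mol in electronic energy between the minima at the two ends of the path at ωB97M-V/def2-TZVP//B3LYP-D3(BJ)/def2-SVP in the gas phase. Beside it stands a reaction energy of -34.9 kcal/mol in electronic energy between the minima at the two ends of the path at B3LYP-D3(BJ)/def2-SVP in the gas phase. The two sides also have a reaction energy of -42.5 kcal/mol in electronic energy between the separate, relaxed molecules of the two sides at ωB97M-V/def2-TZVP//B3LYP-D3(BJ)/def2-SVP in the gas phase. The blind forecast of -22.0 kcal/mol for the reaction energy in electronic energy between the separate, relaxed molecules of the two sides at ωB97M-V/def2-TZVP//B3LYP-D3(BJ)/def2-SVP in the gas phase came out 20.5 kcal/mol too high.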